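`[CH:3]#[N+:8][CH2-:6].c1coc(C[C:7]#[CH:5])n1`

On one partner, N8 carries a formal positive charge and stands between C3 and C6. C3 bears one hydrogen and is triply bonded to N8, while C6 is a methylene end with a formal negative charge. On the other partner, C5 is a terminal alkyne carbon with one hydrogen, and C7 is its triply bonded neighbour. A methylene group links C7 to an oxazole ring at the ring carbon between oxygen and nitrogen.

What do these two molecules do to each other? The step is drawn as `[CH:3]#[N+:8][CH2-:6].c1coc(C[C:7]#[CH:5])n1>>c1coc(C[C:7]2=[CH:5][CH2:6][N:8]=[CH:3]2)n1`. The step drawn here, read from left to right, is a 1,3-dipolar cycloaddition of a nitrile ylide to an alkyne. The new bonds are C3-C7 and C6-C5, and nothing drawn breaks. C7-C5 and C3-N8 are each drawn triple on the left and double on the right. The product carries a five-membered ring.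

What should the structures say about the cost of this step? The forecaster reasoned that the methylene spacer would insulate the oxazole ring from the alkyne. It thought the ring would act as a weakly withdrawing substituent with a marginal effect on the barrier. It judged distortion of the dipole to be the main cost. For the energy released, the forecaster reasoned that two pi bonds would be exchanged for two sigma bonds. It also expected the high-energy character of the ylide to be relieved in the product.

How high is the barrier, then? A convention comes first: what follows is electronic energy at ωB97M-V/def2-TZVP on geometries from B3LYP-D3(BJ)/def2-SVP in the gas phase, with each barrier counted from the separated molecules, wherever nothing else is named. The calculation gives a 7.2 kcal/mol barrier at ωB97M-V/def2-TZVP//B3LYP-D3(BJ)/def2-SVP in the gas phase, in electronic energy, above the separated molecules. The blind forecast of 8.0 kcal/mol for the barrier in electronic energy above the separated molecules at ωB97M-V/def2-TZVP//B3LYP-D3(BJ)/def2-SVP in the gas phase was 0.8 kcal/mol too high, which counts as a hit.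

What happens to that figure when the kind of energy changes? The first correction brings an 8.3 kcal/mol barrier at ωB97M-V/def2-TZVP//B3LYP-D3(BJ)/def2-SVP in the gas phase, in electronic energy with zero-point energy, above the separated molecules. Thermal terms then yield a 7.8 kcal/mol barrier at ωB97M-V/def2-TZVP//B3LYP-D3(BJ)/def2-SVP in the gas phase, in enthalpy, above the separated molecules. The saddle point next stands at a 19.5 kcal/mol barrier at ωB97M-V/def2-TZVP//B3LYP-D3(BJ)/def2-SVP in the gas phase, in free energy (harmonic, 1 atm), above the separated molecules. Treating the soft vibrations differently yields a 20.2 kcal/mol barrier at ωB97M-V/def2-TZVP//B3LYP-D3(BJ)/def2-SVP in the gas phase, in free energy (low modes after Grimme, 1 atm), above the separated molecules.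

The standard state of a free energy for dissolved molecules is the reference concentration at which each species is taken to stand. Moving to that reference brings a 17.6 kcal/mol barrier at ωB97M-V/def2-TZVP//B3LYP-D3(BJ)/def2-SVP in the gas phase, in free energy (harmonic, 1 M), above the separated molecules. The same reference with the soft vibrations treated differently brings an 18.3 kcal/mol barrier at ωB97M-V/def2-TZVP//B3LYP-D3(BJ)/def2-SVP in the gas phase, in free energy (low modes after Grimme, 1 M), above the separated molecules.

What do other levels of theory make of the same structures? One set of structures, the saddle point and the minima on both sides as optimised at B3LYP-D3(BJ)/def2-SVP, gives a barrier in electronic energy above the separated molecules in the gas phase of 4.8 kcal/mol at B3LYP-D3(BJ)/def2-SVP, 5.1 kcal/mol at M06-2X/6-31G(d), 7.6 kcal/mol at ωB97X-D/6-311+G(d,p), 8.9 kcal/mol at ωB97X-D/def2-TZVP and 7.2 kcal/mol at ωB97M-V/def2-TZVP. Taking the geometry's own level as the base, in electronic energy in the gas phase, the change from B3LYP-D3(BJ)/def2-SVP to M06-2X/6-31G(d)//B3LYP-D3(BJ)/def2-SVP moves the barrier, counted from the separated molecules, by 0.3 kcal/mol: the two values count as about the same. Next in the series, in electronic energy in the gas phase, the change from B3LYP-D3(BJ)/def2-SVP to ωB97X-D/6-311+G(d,p)//B3LYP-D3(BJ)/def2-SVP raises the barrier, counted from the separated molecules, by 2.8 kcal/mol. In the same comparison, in electronic energy in the gas phase, the change from B3LYP-D3(BJ)/def2-SVP to ωB97X-D/def2-TZVP//B3LYP-D3(BJ)/def2-SVP raises the barrier, counted from the separated molecules, by 4.1 kcal/mol.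

What does a continuum solvent do? For toluene, at B3LYP-D3(BJ)/def2-SVP, in electronic energy, a conductor-like polarizable continuum model of toluene in place of the gas phase raises the barrier, counted from the separated molecules, by 1.5 kcal/mol, and at B3LYP-D3(BJ)/def2-SVP, in electronic energy, the SMD (solvation model based on density) continuum model of toluene in place of the gas phase moves the barrier, counted from the separated molecules, by 0.9 kcal/mol: the two values count as about the same. For acetonitrile, at B3LYP-D3(BJ)/def2-SVP, in electronic energy, a conductor-like polarizable continuum model of acetonitrile in place of the gas phase raises the barrier, counted from the separated molecules, by 2.7 kcal/mol, and at B3LYP-D3(BJ)/def2-SVP, in electronic energy, the SMD (solvation model based on density) continuum model of acetonitrile in place of the gas phase raises the barrier, counted from the separated molecules, by 2.0 kcal/mol.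

Where does the step lead? The path shows a -92.6 kcal/mol reaction energy at ωB97M-V/def2-TZVP//B3LYP-D3(BJ)/def2-SVP in the gas phase, in electronic energy, between the minima at the two ends of the path. The geometry's level has a -87.6 kcal/mol reaction energy at B3LYP-D3(BJ)/def2-SVP in the gas phase, in electronic energy, between the minima at the two ends of the path. The calculation adds a -96.5 kcal/mol reaction energy at ωB97M-V/def2-TZVP//B3LYP-D3(BJ)/def2-SVP in the gas phase, in electronic energy, between the separate, relaxed molecules of the two sides. The blind forecast of -72.0 kcal/mol for the reaction energy in electronic energy between the separate, relaxed molecules of the two sides at ωB97M-V/def2-TZVP//B3LYP-D3(BJ)/def2-SVP in the gas phase was 24.5 kcal/mol too high.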